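I start with the ring in which the bonds change, and I read it off the reaction as drawn: `C[N-:1][N+:7]#[C:6]c1ccc(F)cc1.C[C:2]#[C:4]Br>>C[n:1]1[n:7][c:6](-c2ccc(F)cc2)[c:4](Br)[c:2]1C`. At the saddle point the reacting atoms form a ring of five atoms: N1, N7, C6, C4 and C2. Now the ends of that chain. N1 carries a methyl group and a formal negative charge. N7 carries the formal positive charge and is drawn with a triple bond to C6. C6 bears the fluorophenyl group. On the other molecule, C2 bears a methyl group, C4 bears the bromine, and C4-C2 is drawn triple.

Two bonds form: C6-C4 and N1-C2. So the bromine-bearing carbon ends up joined to the carbon with the fluorophenyl group. The methyl-bearing carbon ends up joined to the methyl-bearing nitrogen. As drawn, from left to right, this step is a 1,3-dipolar cycloaddition of a nitrile imine to an alkyne.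

I settle the geometry next. The saddle point and the minima on both sides were optimised at B3LYP-D3(BJ)/def2-SVP. Every other level here is a single point on those structures. That leaves me with clear questions. How high is the barrier at each level? What does each change of level do to it? And what energy separates the two sides of the reaction?

I fix the setting now: the setting, unless another is named: electronic energy, B3LYP-D3(BJ)/def2-SVP, the gas phase, with a barrier measured from the separated molecules.

I take the shifts, and I begin with the two levels that change only the basis set. For the first of these, in electronic energy in the gas phase, the change from B3LYP-D3(BJ)/def2-SVP to B3LYP-D3(BJ)/6-31G(d)//B3LYP-D3(BJ)/def2-SVP lowers the barrier, counted from the separated molecules, by 1.3 kcal/mol. For the second, in electronic energy in the gas phase, the change from B3LYP-D3(BJ)/def2-SVP to B3LYP-D3(BJ)/def2-TZVP//B3LYP-D3(BJ)/def2-SVP raises the barrier, counted from the separated molecules, by 2.2 kcal/mol. Then I take the level that changes only the functional. Here in electronic energy in the gas phase, the change from B3LYP-D3(BJ)/def2-SVP to PBE0-D3(BJ)/def2-SVP//B3LYP-D3(BJ)/def2-SVP moves the barrier, counted from the separated molecules, by 0.1 kcal/mol: the two values count as about the same. One level remains, and it changes both functional and basis set. With it, in electronic energy in the gas phase, the change from B3LYP-D3(BJ)/def2-SVP to ωB97M-V/def2-TZVP//B3LYP-D3(BJ)/def2-SVP raises the barrier, counted from the separated molecules, by 3.6 kcal/mol.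

Now the barriers themselves, in the same order. My reference is a barrier of 5.6 kcal/mol in electronic energy above the separated molecules at B3LYP-D3(BJ)/def2-SVP in the gas phase. The first basis-set change brings a barrier of 4.3 kcal/mol in electronic energy above the separated molecules at B3LYP-D3(BJ)/6-31G(d)//B3LYP-D3(BJ)/def2-SVP in the gas phase. The second gives a barrier of 7.8 kcal/mol in electronic energy above the separated molecules at B3LYP-D3(BJ)/def2-TZVP//B3LYP-D3(BJ)/def2-SVP in the gas phase. For the change of functional I write down a barrier of 5.7 kcal/mol in electronic energy above the separated molecules at PBE0-D3(BJ)/def2-SVP//B3LYP-D3(BJ)/def2-SVP in the gas phase. The remaining level yields a barrier of 9.2 kcal/mol in electronic energy above the separated molecules at ωB97M-V/def2-TZVP//B3LYP-D3(BJ)/def2-SVP in the gas phase.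

I turn to the far end of the path and keep the same order. The calculation gives a reaction energy of -114.7 kcal/mol in electronic energy between the separate, relaxed molecules of the two sides at B3LYP-D3(BJ)/def2-SVP in the gas phase. Next on my list stands a reaction energy of -115.4 kcal/mol in electronic energy between the separate, relaxed molecules of the two sides at B3LYP-D3(BJ)/6-31G(d)//B3LYP-D3(BJ)/def2-SVP in the gas phase. Then I note a reaction energy of -106.5 kcal/mol in electronic energy between the separate, relaxed molecules of the two sides at B3LYP-D3(BJ)/def2-TZVP//B3LYP-D3(BJ)/def2-SVP in the gas phase. The change of functional brings a reaction energy of -125.1 kcal/mol in electronic energy between the separate, relaxed molecules of the two sides at PBE0-D3(BJ)/def2-SVP//B3LYP-D3(BJ)/def2-SVP in the gas phase. I end with a reaction energy of -117.2 kcal/mol in electronic energy between the separate, relaxed molecules of the two sides at ωB97M-V/def2-TZVP//B3LYP-D3(BJ)/def2-SVP in the gas phase.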